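`CO[C:6](=O)[C@@:5]1(C)[CH:8]=[CH:1][C:7]([N+](=O)[O-])=[CH:4]1`

C6-C5 is the bond that breaks in `CO[C:6](=O)[C@@:5]1(C)[CH:8]=[CH:1][C:7]([N+](=O)[O-])=[CH:4]1`, and C6 then needs a new partner in the ring. Let us read the drawing slowly, atom by atom, before we ask anything of the calculation. The ring has five carbons: C5, C8, C1, C7 and C4. C5 carries the methyl group and the ester group, and C6 is the carbon of that ester group. C7 carries the nitro group. C5 has two ring neighbours, C4 and C8, and we have to consider each of them as a new home for C6.

Take C4 to begin with. C4 is bonded to C7, the carbon with the nitro group, and we call this branch the shift towards the group. On the board it is `CO[C:6](=O)[C@@:5]1(C)[CH:8]=[CH:1][C:7]([N+](=O)[O-])=[CH:4]1>>CO[C:6](=O)[C@H:4]1[C:5](C)=[CH:8][CH:1]=[C:7]1[N+](=O)[O-]`. Here C6-C4 forms. The ring double bonds have to move as well: C5-C8 rises to a double bond, C7-C1 rises to a double bond, C4-C7 drops to a single bond and C1-C8 drops to a single bond. C4 keeps its hydrogen and now carries the ester group.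

Now take C8. C8 is bonded to C1, and C1 is bonded to C7, and we call this branch the shift to the remote carbon. We write it out as `CO[C:6](=O)[C@@:5]1(C)[CH:8]=[CH:1][C:7]([N+](=O)[O-])=[CH:4]1>>CO[C:6](=O)[C@@H:8]1[C:5](C)=[CH:4][C:7]([N+](=O)[O-])=[CH:1]1`. Here C6-C8 forms. Again the ring double bonds move: C5-C4 rises to a double bond, C1-C7 rises to a double bond, C8-C1 drops to a single bond and C7-C4 drops to a single bond.

The fork is plain on the board. C6-C5 breaks on both branches, and the bond that forms is C6-C4 on one and C6-C8 on the other. Three questions are open. How far has the new bond come at each transition state? How high is each barrier, counted from the one reactant that both branches share? And what differs between the two saddle points?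

For the changing bonds we need a yardstick, and the bond orders are of Wiberg's kind, in the IAO basis and the charges are IAO charges, at B3LYP-D3(BJ)/def2-SVP. We walk along the branch towards the group, and in the calculation C6-C4 has covered 42% of the way to its product bond order at the transition state of the shift towards the group path. On the other branch, C6-C8 has covered 45% of the way to its product bond order at the transition state of the shift to the remote carbon path. As for the place of the saddle point along each branch, the transition state is central in both paths.

Now we come to the heights. For all the energies that go on the board from here, the level is ωB97M-V/def2-TZVP//B3LYP-D3(BJ)/def2-SVP in the gas phase and the energies are given in electronic energy, unless something else is named; a barrier is counted from the reactant at its lowest located minimum. Setting the two branches side by side, going from the shift towards the group path to the shift to the remote carbon path raises the barrier in electronic energy above the reactant at its lowest located minimum at ωB97M-V/def2-TZVP//B3LYP-D3(BJ)/def2-SVP in the gas phase by 1.5 kcal/mol, from 28.0 kcal/mol to 29.5 kcal/mol. For this fork, the shift towards the group path is favoured over the shift to the remote carbon path, of the paths computed.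

What sets the two saddle points apart? We begin with what they share, and the two paths are about the same in the share of its change in bond order that C6-C5 has made, the charge on C6 and the charge on C5, all at the transition state. Our attention moves to the ring carbon that takes up the ester group, the atom where the two drawings part. The computed saddle points have C4 with a charge of -0.13 e at the transition state of the shift towards the group path, and C8 with a charge of -0.14 e at the transition state of the shift to the remote carbon path.

The two branches also end at different molecules, and we write their energies beneath the drawings. For the two products, the reaction energy in electronic energy between the reactant and the product, each at its lowest located minimum at ωB97M-V/def2-TZVP//B3LYP-D3(BJ)/def2-SVP in the gas phase on the shift to the remote carbon path, -2.8 kcal/mol, is higher than that on the shift towards the group path, -5.4 kcal/mol. Next to the barriers on the board we write a second pair, where the barrier in electronic energy above the reactant at its lowest located minimum at B3LYP-D3(BJ)/def2-SVP in the gas phase on the shift to the remote carbon path, 27.2 kcal/mol, is higher than that on the shift towards the group path, 25.5 kcal/mol.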